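`COC(=O)[CH2:8][CH2:9][O:5][CH:1]=[O:4]`

H8-O4 forms, H8-C8 breaks and C9-O5 breaks; C8-C9 rises to a double bond, O5-C1 rises to a double bond and C1-O4 drops to a single bond. The two esters are `COC(=O)[CH2:8][CH2:9][O:5][CH:1]=[O:4]` and `C[CH2:8][CH2:9][O:5][CH:1]=[O:4]`, and both hold these atoms in one chain: H8 on C8, C8 joined to C9, C9 to O5, O5 to C1, C1 to O4. They differ in one place, the group on O5, which is 2-(methoxycarbonyl)ethyl in one member and propyl in the other. Read along that group, the difference sits on C8: the 2-(methoxycarbonyl)ethyl member has an ester group there, the propyl member a methyl group. C8 is a reacting atom, one end of H8-C8 and of C8-C9.

What has to be known? How high is each barrier? Does the group on C8 touch H8-C8 alone, or do C9-O5 and H8-O4 answer as well?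

The barrier needs a convention before it means anything: barriers are counted from the reactant at its lowest located minimum; unless something else is named they are given in electronic energy, in the gas phase, at ωB97M-V/def2-TZVP//B3LYP-D3(BJ)/def2-SVP. In the calculation, going from the propyl member to the 2-(methoxycarbonyl)ethyl member lowers the barrier in electronic energy above the reactant at its lowest located minimum at ωB97M-V/def2-TZVP//B3LYP-D3(BJ)/def2-SVP in the gas phase by 8.6 kcal/mol, from 53.7 kcal/mol to 45.1 kcal/mol. A careful reader asks whether that gap hangs on one method, and a second one stands beside it: the barrier in electronic energy above the reactant at its lowest located minimum at B3LYP-D3(BJ)/def2-SVP in the gas phase for the 2-(methoxycarbonyl)ethyl member, 42.0 kcal/mol, is lower than that for the propyl member, 49.8 kcal/mol.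

A gap says nothing of its source until the transition states have been opened. In each member the reacting atoms form a ring of six atoms: H8, C8, C9, O5, C1 and O4. Any talk of charge or bond change needs its own definition: charges are IAO charges and bond orders are Wiberg bond orders in the IAO basis, at B3LYP-D3(BJ)/def2-SVP. Where on the path do the two saddle points stand? The transition state is central in both members. How far have the bonds come, and how evenly? The two members are about the same in the mean share of their change in bond order that the three forming and breaking bonds have made, the charge on C9 and the synchronicity, all at the transition state.

Where does each step end? Both give `O=CO`, and the alkene is `C=CC(=O)OC` in one member and `C=CC` in the other. The calculation has this for the two ends: the reaction energy in electronic energy between the separate, relaxed molecules of the two sides at ωB97M-V/def2-TZVP//B3LYP-D3(BJ)/def2-SVP in the gas phase for the propyl member, 17.3 kcal/mol, and that for the 2-(methoxycarbonyl)ethyl member, 17.0 kcal/mol, are about the same.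

That leaves the charges on the reacting atoms. Begin at C8, the atom that bears the changed group: The charge on C8 at the transition state of the propyl member, -0.30 e, is more positive than that at the transition state of the 2-(methoxycarbonyl)ethyl member, -0.41 e. What of the hydrogen passing between C8 and O4? It carries 0.30 e on H8 at the transition state of the 2-(methoxycarbonyl)ethyl member, and in the other member 0.28 e on H8 at the transition state of the propyl member. Then O5, where C9-O5 breaks: The charge on O5 at the transition state of the 2-(methoxycarbonyl)ethyl member, -0.37 e, is more positive than that at the transition state of the propyl member, -0.46 e. Then O4, which receives H8: The charge on O4 at the transition state of the 2-(methoxycarbonyl)ethyl member, -0.42 e, is more positive than that at the transition state of the propyl member, -0.47 e.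

Does the charge on O4 go along with the barrier here?

In this pair the lower barrier in electronic energy above the reactant at its lowest located minimum at ωB97M-V/def2-TZVP//B3LYP-D3(BJ)/def2-SVP in the gas phase goes with the less negative charge on O4 at the transition state.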